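Start with the groups at the reacting atoms, straight off the drawing: `COc1ccc(/[CH:4]=[CH:6]/[CH2:2][SiH3:7])cc1>>COc1ccc([C@H:4]([CH:6]=[CH2:2])[SiH3:7])cc1`. On the left, C4 is an alkene carbon bearing one hydrogen and the para-methoxyphenyl ring. C6, its partner in the double bond, bears one hydrogen and C2, and the alkene is drawn trans: the ring on C4 and C2 on C6 stand on opposite sides of the C4-C6 double bond. C2 is a methylene carbon, and it bears the silyl group, whose silicon is Si7 with three hydrogens on it. So the alkene is attached directly to the ring, and the silicon sits one carbon away from the alkene. The methoxy group stands para to C4 and none of its bonds change.

The step drawn here, read from left to right, is a 1,3-silyl shift of an allylsilane.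

Bookkeeping, reading left to right. Si7 is the atom that moves. Si7-C2 breaks. Si7-C4 forms. That makes one bond formed and one broken, both at silicon, with C6 between the two carbons involved. C2-C6 rises to a double bond. C6-C4 drops to a single bond. So the three carbons C4, C6 and C2 keep their chain, and the double bond moves one position along it, away from the ring.

Now the right side. C4 is a saturated carbon with four different substituents: one hydrogen, the para-methoxyphenyl ring, the silyl group and a vinyl group made of C6 and C2. It is drawn with a defined configuration, a stereocentre that the left side does not have. C6 still bears one hydrogen. C2 is now the terminal methylene of the vinyl group, with two hydrogens and no silicon. The ring and the alkene are no longer attached to each other: C4 stands between them, and the silyl group sits on that same carbon. Both sides have the same atoms, so the two molecules are isomers, and nothing is added or lost along the way.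

At B3LYP-D3(BJ)/def2-SVP in the gas phase: electronic energies, counted from the minimum at the reactant end of the path; a bond's progress is the share made of its change in Wiberg bond order between the path's two ends. 48.7 kcal/mol is the barrier, +6.6 kcal/mol the reaction energy. The saddle point in numbers: Si7-C4 2.34 Å (bond order 0.24) and Si7-C2 2.41 Å (bond order 0.21). At the saddle point the two forming and breaking bonds have come 53% of their way on the mean; its class, 45 steps computed alike, has a median of 52%, with eight of ten from 50% to 54%: this step lies at the upper edge of that span, within a point of its end. Of these steps the half with a reaction energy of +4.2 kcal/mol or under has its saddle points at a median of 51%, the other half at 53%: in this class the bonds have come less far at the saddle points of the less uphill steps; this step is of the more uphill half. Three classes, computed alike and ordered by their median reaction energies, each with that median and, behind it, the median of how far the bonds have come at its saddle points: a 1,3-dipolar cycloaddition of a nitrile sulfide to an alkene, 662 steps: -34.8 kcal/mol, 27%; a transfer of two hydrogens from formic acid to an imine, drawn as one step, 75 steps: -19.4 kcal/mol, 50%; this step's class, 45 steps: +4.2 kcal/mol, 52%. Of every 100 steps of this step's class 0 have the bond in Si7-C4's place further along at the saddle point, 100 the one in Si7-C2's place, and in 0 the two are level or no call can be made; in this step Si7-C2 is the further along. On a next step of this step's class allow for 2 points to either side of the class's median: eight of ten or more of its steps lie within that; less far the less uphill that next step is. At the more reliable ωB97M-V/def2-TZVP the median reaction energy for the 1,3-dipolar cycloaddition of a nitrile sulfide to an alkene would be about -45 kcal/mol in place of -34.8 kcal/mol.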